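At the reactant end of the path the molecule is a four-membered ring with a carbonyl group in it, a methyl group on one ring carbon and a furan ring on another. The step as drawn runs `C[C@H:4]1[C:7](=O)[CH:8]=[C:3]1c1ccco1>>C/[CH:4]=[C:3](/c1ccco1)[CH:8]=[C:7]=O`.

Read the labels around the ring. C7 is the carbonyl carbon and is bonded to C4 and C8. C4 bears the methyl group and a hydrogen, and its other ring neighbour is C3. C3 bears the furan ring and is double-bonded to C8, and C8 bears a hydrogen.

One bond breaks, C7-C4, and the ring is then open. C7-C8 rises to a double bond, C3-C4 rises to a double bond, and C8-C3 drops to a single bond. On the right of the arrow C7 keeps its oxygen, and the chain runs from C4 through C3 and C8 to C7. The furan ring stays on C3, and the methyl group stays on C4. The drawing has two double bonds outside the furan ring on the left of the arrow, C8-C3 and the carbon-oxygen bond of C7, and three on the right, C3-C4, C7-C8 and that same carbon-oxygen bond.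

The step drawn here, read from left to right, is an electrocyclic ring opening of a cyclobutenone to a vinylketene.

What follows is electronic energy at B3LYP-D3(BJ)/def2-SVP in the gas phase, with each barrier counted from the minimum at the reactant end of the path, wherever nothing else is named. Bond orders are Wiberg bond orders in the IAO basis. Take C7-C4, the bond that breaks: how long is it, what is its bond order, and how high is the energy near the start of the stretch in which the bonds change? The point at 4% of the stretch of the path in which the bonds change has an electronic energy at B3LYP-D3(BJ)/def2-SVP in the gas phase of 11.2 kcal/mol above the minimum at the reactant end of the path, with 1.67 Å for C7-C4 (bond order 0.84).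

Where does the transition state lie? The transition state lies at 53% of the stretch of the path in which the bonds change.

How high is it? The climb comes out as a barrier of 28.8 kcal/mol at B3LYP-D3(BJ)/def2-SVP in the gas phase, in electronic energy, above the minimum at the reactant end of the path. Beside it stands a barrier of 31.5 kcal/mol at ωB97M-V/def2-TZVP//B3LYP-D3(BJ)/def2-SVP in the gas phase, in electronic energy, above the minimum at the reactant end of the path.

How far has the bond change come there? Judged by how far the bond change has come at the transition state, 58% (under 40% early, over 60% late), the transition state is central; the per cent of the stretch says where it lies on the way, which is another measure.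

How long is C7-C4 at the transition state? The point at 53% of the stretch of the path in which the bonds change has an electronic energy at B3LYP-D3(BJ)/def2-SVP in the gas phase of 28.8 kcal/mol above the minimum at the reactant end of the path, with 2.12 Å for C7-C4 (bond order 0.41).

At which point of the stretch is C7-C4 midway through its change? C7-C4 has made half of its change by 47% of the stretch of the path in which the bonds change. Along the path the bonds change in one stage.

And how much is left of C7-C4 near the close of the stretch? The point at 95% of the stretch of the path in which the bonds change has an electronic energy at B3LYP-D3(BJ)/def2-SVP in the gas phase of 17.0 kcal/mol above the minimum at the reactant end of the path, with 2.51 Å for C7-C4 (bond order 0.10). From the point at 95% of that stretch the energy has 16.5 kcal/mol yet to fall to the minimum at the product end of the path. The calculation gives a 0.5 kcal/mol reaction energy at B3LYP-D3(BJ)/def2-SVP in the gas phase, in electronic energy, between the minima at the two ends of the path.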